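Start with what sits on the reacting atoms. The diene `C/[CH:7]=[CH:9]/[CH:4]=[CH2:1]` has a methyl group on C7, while C1 at its other end is a bare methylene end. In the aldehyde `CN(C)C(=O)C[CH:3]=[O:2]`, C3 carries a hydrogen and a methylene, and that methylene is joined to a dimethylamide group. The step as drawn is `C/[CH:7]=[CH:9]/[CH:4]=[CH2:1].CN(C)C(=O)C[CH:3]=[O:2]>>CN(C)C(=O)C[C@H:3]1[CH2:1][CH:4]=[CH:9][C@H:7](C)[O:2]1`. The step drawn here, read from left to right, is a hetero-Diels-Alder reaction of a diene with a heterodienophile. C1-C3 and C7-O2 form as new bonds, C3-O2, C1-C4 and C9-C7 each drop to a single bond, and C4-C9 rises to a double bond. The ring drawn in the product has six atoms, one of them O2.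

The forecaster reasoned that an unactivated aldehyde was a poor partner for a plain diene because the carbonyl pi bond was strong and the oxygen end was a hard terminus. It reasoned that the amide was not conjugated with the carbonyl. It expected the oxygen end to make the climb harder than with an all-carbon partner. For the overall energy change, the forecaster argued that pi bonds were being traded for sigma bonds. It expected a gain smaller than with an all-carbon partner because one bond lost was a carbonyl pi bond and one bond made was a carbon-oxygen ether bond.

Now to the height of the climb. What follows is electronic energy at ωB97M-V/def2-TZVP on geometries from B3LYP-D3(BJ)/def2-SVP in the gas phase, with each barrier counted from the separated molecules, wherever nothing else is named. For the exo transition state the calculation gives a barrier that comes to 20.2 kcal/mol in electronic energy above the separated molecules at ωB97M-V/def2-TZVP//B3LYP-D3(BJ)/def2-SVP in the gas phase. The blind forecast of 26.0 kcal/mol for the barrier in electronic energy above the separated molecules at ωB97M-V/def2-TZVP//B3LYP-D3(BJ)/def2-SVP in the gas phase proved 5.8 kcal/mol too high.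

That figure is bare electronic energy. Zero-point energy is the vibrational energy that a molecule keeps even at absolute zero. With that term in place the saddle point stands at a barrier that comes to 22.4 kcal/mol in electronic energy with zero-point energy above the separated molecules at ωB97M-V/def2-TZVP//B3LYP-D3(BJ)/def2-SVP in the gas phase. Enthalpy is next in line, with a barrier that comes to 21.4 kcal/mol in enthalpy above the separated molecules at ωB97M-V/def2-TZVP//B3LYP-D3(BJ)/def2-SVP in the gas phase. Free energy then brings a barrier that comes to 36.1 kcal/mol in free energy (harmonic, 1 atm) above the separated molecules at ωB97M-V/def2-TZVP//B3LYP-D3(BJ)/def2-SVP in the gas phase. The treatment of the low modes gives a barrier that comes to 36.7 kcal/mol in free energy (low modes after Grimme, 1 atm) above the separated molecules at ωB97M-V/def2-TZVP//B3LYP-D3(BJ)/def2-SVP in the gas phase. A change of standard state gives a barrier that comes to 34.2 kcal/mol in free energy (harmonic, 1 M) above the separated molecules at ωB97M-V/def2-TZVP//B3LYP-D3(BJ)/def2-SVP in the gas phase. Both treatments in one count give a barrier that comes to 34.8 kcal/mol in free energy (low modes after Grimme, 1 M) above the separated molecules at ωB97M-V/def2-TZVP//B3LYP-D3(BJ)/def2-SVP in the gas phase.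

So far the count has begun at the separated molecules. The two partners also form a complex, and the count can begin there. The same saddle point, taken from that complex, has a barrier that comes to 24.1 kcal/mol in electronic energy above the complex of the two partners at ωB97M-V/def2-TZVP//B3LYP-D3(BJ)/def2-SVP in the gas phase. The free-energy count from that start shows a barrier that comes to 27.8 kcal/mol in free energy (harmonic, 1 M) above the complex of the two partners at ωB97M-V/def2-TZVP//B3LYP-D3(BJ)/def2-SVP in the gas phase.

That leaves where the step leads. The path ends with a reaction energy of -21.0 kcal/mol in electronic energy between the minima at the two ends of the path at ωB97M-V/def2-TZVP//B3LYP-D3(BJ)/def2-SVP in the gas phase. Its companion is a reaction energy of -17.7 kcal/mol in electronic energy between the minima at the two ends of the path at B3LYP-D3(BJ)/def2-SVP in the gas phase. The two sides show a reaction energy of -28.8 kcal/mol in electronic energy between the separate, relaxed molecules of the two sides at ωB97M-V/def2-TZVP//B3LYP-D3(BJ)/def2-SVP in the gas phase. The blind forecast of -17.0 kcal/mol for the reaction energy in electronic energy between the separate, relaxed molecules of the two sides at ωB97M-V/def2-TZVP//B3LYP-D3(BJ)/def2-SVP in the gas phase proved 11.8 kcal/mol too high.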